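Five atoms make up the ring in which the bonds change, and the reaction as drawn shows them: `CC(=O)[CH:9]=[N+:7]=[N-:3].CC[CH:6]=[S:4]>>CC[C@@H:6]1[N:3]=[N:7][C@H:9](C(C)=O)[S:4]1`. The step drawn here, read from left to right, is a 1,3-dipolar cycloaddition of a diazo compound to a thiocarbonyl group. C9-S4 is a new bond and N3-C6 is a new bond, so a ring closes. C9-N7 drops to a single bond, and S4-C6 drops to a single bond. The carbonyl group on C9 is a non-reacting group, and the transition state has it s-cis.

What has to be known before anyone quotes a barrier for this step? Which kind of energy is meant, and from which zero is it counted? Barriers are counted from the separated molecules; unless something else is named they are given in electronic energy, in the gas phase, at ωB97M-V/def2-TZVP//B3LYP-D3(BJ)/def2-SVP. The calculation gives the step a barrier in electronic energy above the separated molecules at ωB97M-V/def2-TZVP//B3LYP-D3(BJ)/def2-SVP in the gas phase that comes to 8.3 kcal/mol.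

Is the bare electronic energy enough? With the zero-point term included, the step has a barrier in electronic energy with zero-point energy above the separated molecules at ωB97M-V/def2-TZVP//B3LYP-D3(BJ)/def2-SVP in the gas phase that comes to 9.6 kcal/mol. The enthalpy of activation is the heat taken up in going from the starting molecules to the saddle point at constant pressure. For this step the answer is a barrier in enthalpy above the separated molecules at ωB97M-V/def2-TZVP//B3LYP-D3(BJ)/def2-SVP in the gas phase that comes to 9.0 kcal/mol.

Free energy is the next question, and it asks for a treatment of the vibrations and a standard state. The first answer is a barrier in free energy (harmonic, 1 atm) above the separated molecules at ωB97M-V/def2-TZVP//B3LYP-D3(BJ)/def2-SVP in the gas phase that comes to 22.7 kcal/mol. What does the treatment of the low modes do? The step then shows a barrier in free energy (low modes after Grimme, 1 atm) above the separated molecules at ωB97M-V/def2-TZVP//B3LYP-D3(BJ)/def2-SVP in the gas phase that comes to 23.1 kcal/mol. And the standard state? Its change brings a barrier in free energy (harmonic, 1 M) above the separated molecules at ωB97M-V/def2-TZVP//B3LYP-D3(BJ)/def2-SVP in the gas phase that comes to 20.8 kcal/mol. With both choices made, the step has a barrier in free energy (low modes after Grimme, 1 M) above the separated molecules at ωB97M-V/def2-TZVP//B3LYP-D3(BJ)/def2-SVP in the gas phase that comes to 21.2 kcal/mol.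

One question remains: from where does the count begin? A second starting point gives the step a barrier in electronic energy above the complex of the two partners at ωB97M-V/def2-TZVP//B3LYP-D3(BJ)/def2-SVP in the gas phase that comes to 14.3 kcal/mol. The same zero gives a barrier in free energy (low modes after Grimme, 1 M) above the complex of the two partners at ωB97M-V/def2-TZVP//B3LYP-D3(BJ)/def2-SVP in the gas phase that comes to 16.1 kcal/mol. How far apart do the two zeros lie? Counted from the complex of the two partners the barrier in electronic energy at B3LYP-D3(BJ)/def2-SVP in the gas phase is 9.2 kcal/mol higher than counted from the separated molecules. Keep basis-set superposition in mind: with a double-zeta basis, partners that sit close use each other's basis functions, so the complex and the saddle point both come out a few kcal/mol too low relative to the separated molecules.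

Where does the step lead? The path ends at the closed ring, `CC[C@@H]1N=N[C@H](C(C)=O)S1`. The step has a reaction energy of -22.4 kcal/mol in electronic energy between the minima at the two ends of the path at ωB97M-V/def2-TZVP//B3LYP-D3(BJ)/def2-SVP in the gas phase. It also shows a reaction energy of -14.8 kcal/mol in electronic energy between the minima at the two ends of the path at B3LYP-D3(BJ)/def2-SVP in the gas phase.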